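Start with the drawing and with what hangs on the reacting atoms: `c1cncc([C:8](=[O:5])[CH2:7][B:2]2OCCCO2)c1>>c1cncc([C:8]([O:5][B:2]2OCCCO2)=[CH2:7])c1`. As drawn, from left to right, this step is a 1,3-shift of boron from carbon to oxygen in an alpha-boryl ketone. On the left stands a ketone with a boron group on its alpha carbon. The carbonyl carbon C8 carries O5 as its double-bonded oxygen, a pyridine ring on one side and the methylene carbon C7 on the other. The pyridine ring has five carbons and one nitrogen, and one ring carbon separates that nitrogen from the carbon that bears the ketone. C7 carries two hydrogens and is joined to B2, the boron of a second ring. That ring has six members: boron, two oxygens and three methylene carbons in a chain from one oxygen to the other. In the reactant, B2 has three neighbours: C7 and the two ring oxygens. Along the step, B2-O5 forms and B2-C7 breaks. C8-O5 drops to a single bond and C7-C8 rises to a double bond. The product is new in two places. C7 is now a terminal methylene end, double-bonded to C8. O5 now bridges C8 and B2, and B2 bears three oxygens. Barriers from the reactant at its lowest located minimum, in electronic energy, in the gas phase, on geometries optimised at B3LYP-D3(BJ)/def2-SVP. This step's barrier reads 26.8 kcal/mol at B3LYP/def2-SVP and 28.5 kcal/mol at B3LYP-D3(BJ)/def2-SVP, a move by +1.7 kcal/mol. In its class 88 steps are computed alike, median move +0.9 kcal/mol; eight of ten of those steps lie between 0.0 kcal/mol and +2.4 kcal/mol: this step lies inside that span. A median move of +0.9 kcal/mol is less than the scatter around it: the allowance counts for more than the median; for a next step computed alike, put the B3LYP-D3(BJ)/def2-SVP barrier at the B3LYP/def2-SVP barrier plus the class's median, allowance 1.5 kcal/mol: eight of ten or more of the counted steps lay inside. The bare distance between this step's two barriers is 1.7 kcal/mol; the sum with the median is 27.7 kcal/mol, 0.8 kcal/mol the distance left: within the allowance. This step is itself among the 88 steps counted.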